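The methyl member: `C[N:5]=[N+:9]=[N-:4].CC(=O)N(C)C[C:1]#[CH:2]>>CC(=O)N(C)C[c:1]1[n:5](C)[n:9][n:4][cH:2]1`

The vinyl member: `C=C[N:5]=[N+:9]=[N-:4].CC(=O)N(C)C[C:1]#[CH:2]>>C=C[n:5]1[n:9][n:4][cH:2][c:1]1CN(C)C(C)=O`

The two reactions shown share their class: either one, taken from left to right as drawn, is a 1,3-dipolar cycloaddition of an azide to an alkyne.

Both members start from the same alkyne, and in both the azide brings the same three nitrogens to the reaction. The left-hand side holds two separate molecules. One is the azide, a chain of N5, N9 and N4, drawn with a plus charge on N9 and a minus charge on N4. The other is the alkyne, with a triple bond between C1 and C2; C2 is the alkyne end and carries a hydrogen, and C1 carries the methylene that links it to the amide nitrogen. The right-hand side holds one molecule, a triazole with a five-membered ring running C1, N5, N9, N4, C2 and back to C1, drawn with no formal charges. Two bonds form: N5-C1 and N4-C2. Gone are the triple bond and the charged azide chain, though no pair of atoms is parted. The one changed group is the substituent on N5: a methyl in the methyl member, a vinyl in the vinyl member. On each side it sits directly on N5, an atom that takes a new bond. On the right-hand side N5 is bonded to C1, so the group and the methylene stand on neighbouring ring atoms.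

The four numbers rest on the structures optimised in the gas phase; reaction energies are ranked with their signs, the more negative being the lower, and not ranked at 1.0 kcal/mol or less apart; what is compared throughout is the electronic reaction energy at B3LYP-D3(BJ)/def2-SVP; a reaction energy is, for both members, the difference between the separate, relaxed molecules of the two sides, left-hand side subtracted from right-hand side.

Taken in the gas phase, the reaction energy is -79.2 kcal/mol in the methyl member's case and -76.0 kcal/mol in the vinyl member's, so that the methyl member lies 3.2 kcal/mol lower.

For the reaction energy in a conductor-like polarizable continuum model of acetonitrile the calculation returns -80.5 kcal/mol for the methyl member and -77.0 kcal/mol for the vinyl member; the difference comes to 3.5 kcal/mol, and the lower value belongs to the methyl member.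

Subtracting the methyl member's reaction energy from the vinyl member's gives the energy of a formal exchange: the vinyl member's reaction forwards, the methyl member's backwards.

Putting the conductor-like model of acetonitrile in place of the gas phase shifts the methyl member's reaction energy by -1.3 kcal/mol and the vinyl member's by -1.0 kcal/mol; the difference reads +3.2 kcal/mol in the gas phase and +3.5 kcal/mol in the conductor-like model of acetonitrile and so changes by 0.3 kcal/mol.

In this class, where 420 pairs of 327 reactions are counted, a pair's difference changes by a median of 0.4 kcal/mol, against 1.2 kcal/mol for a reaction energy alone, both as sizes; in eight pairs out of ten the change is 1.0 kcal/mol or less; 264 pairs can be ranked in the gas phase, and in the conductor-like model of acetonitrile the ranking is unchanged in 215, reversed in 1 and lost, as too close, in 48; this pair is part of that count.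

If a further pair from the class is to be judged, the difference in the conductor-like model of acetonitrile can be put equal to the one in the gas phase, a rule that is off by 1.0 kcal/mol or less eight times out of ten; the ranking is kept in 215 of 264 ranked pairs; single reaction energies are shifted at least twice as much, 1.2 kcal/mol against 0.4 kcal/mol in the median; the 1.0 kcal/mol reflects how the differences scatter, not how accurate the continuum model is.

Held against that rule, this pair's difference changes by 0.3 kcal/mol, within the rule's 1.0 kcal/mol; the ranking is the same both times: the methyl member lies lower in the gas phase and in the conductor-like model of acetonitrile.

How often such an estimate holds was counted on some computed cases of the class; for further cases it may hold less often.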